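Which bonds have to be made and broken, and between which named atoms, in `C/[CH:1]=[N:9]\O.N/[CH:8]=[CH:6]\[NH2:2]>>[H]/[N:2]=[CH:6]/[CH:8](N)[CH:1](C)[NH:9]O`? The bonds that change in this step: a carbon-carbon bond forms, a hydrogen-nitrogen bond forms, a hydrogen-nitrogen bond breaks, a carbon-nitrogen single bond becomes a double bond, a carbon-carbon double bond becomes a single bond and a carbon-nitrogen double bond becomes a single bond; the members of its class, steps that start from two molecules, drawn from a public data set and recomputed here, share this pattern. Membership goes by the changing bonds and by which of them share an atom, not by what else the molecules bear; the largest member has 10 non-hydrogen atoms.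

What are the two molecules? `C/[CH:1]=[N:9]\O` is the oxime of acetaldehyde: C1 carries a methyl group and one hydrogen and is doubly bonded to N9, and N9 carries a hydroxyl group. `N/[CH:8]=[CH:6]\[NH2:2]` is an ethene with one amino group on each carbon: C8 bears one amino group and one hydrogen, and C6 bears one hydrogen and the other amino group, whose nitrogen is N2. H2 is one of the two hydrogens on N2.

Which atoms meet? C8 of the ethene bonds to C1 of the oxime, and C1-C8 is the new carbon-carbon bond. H2 passes from one nitrogen to the other: the N2-H2 bond breaks and the N9-H2 bond forms. C8-C6 drops to a single bond, N2-C6 rises to a double bond, and C1-N9 drops to a single bond.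

What ring do the reacting atoms make? At the saddle point, C1, C8, C6, N2, H2 and N9 form a ring of six atoms.

What is new in the product `[H]/[N:2]=[CH:6]/[CH:8](N)[CH:1](C)[NH:9]O`? The C1-C8 bond joins the two molecules into one open chain, and C1 and C8 each now hold four single bonds. N9 now bears the former H2 as well as its hydroxyl group, and N2 is an imine nitrogen with one hydrogen.

The geometries come from B3LYP-D3(BJ)/def2-SVP; the barriers, electronic energies in the gas phase, count from the separated molecules. The barrier of this step: 21.3 kcal/mol at B3LYP-D3(BJ)/def2-SVP; 30.5 kcal/mol at ωB97M-V/def2-TZVP; the move, +9.2 kcal/mol. The class's own record, 34 steps computed alike: a median move of +8.2 kcal/mol, eight of ten from +6.6 kcal/mol to +9.2 kcal/mol: this step lies at the upper edge of that span. With the median of the class added, the barrier at B3LYP-D3(BJ)/def2-SVP met the one at ωB97M-V/def2-TZVP within 1.6 kcal/mol in eight of ten or more of the counted steps; the same sum and allowance serve for a next step computed alike. If nothing is added, this step's barrier at B3LYP-D3(BJ)/def2-SVP is 9.2 kcal/mol off the one at ωB97M-V/def2-TZVP; adding the median gives 29.5 kcal/mol and leaves 1.0 kcal/mol: within the allowance. This step is itself among the 34 steps counted.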